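`[CH:3]#[N+:5][CH2-:8].C[C:4](C)=[CH:1]C(F)(F)F`

Notes on one swapped group. The dipole is the same in both reactions: `[CH:3]#[N+:5][CH2-:8]`, with C3 at one end, N5 in the middle and the methylene carbon C8 at the other end. The alkene carries two methyl groups on C4 in both reactions, and C1 bears one hydrogen plus the group that varies. For the trifluoromethyl member the alkene is `CC(C)=CC(F)(F)F`, and the reaction as drawn is `[CH:3]#[N+:5][CH2-:8].C[C:4](C)=[CH:1]C(F)(F)F>>C[C:4]1(C)[CH2:8][N:5]=[CH:3][C@H:1]1C(F)(F)F`. For the isopropoxy member the alkene is `C[C:4](C)=[CH:1]OC(C)C`, with oxygen bound to C1 in place of the carbon of the trifluoromethyl group. Two bonds form in each: C3-C1 and C8-C4. The ring in the product has five atoms. So the change sits directly on an atom that gains a bond, and the two methyl groups at the other alkene carbon stay put.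

The forecaster reasoned that electrons would flow from the dipole into the empty orbital of the alkene. The forecaster argued that the trifluoromethyl group would lower that orbital and would put its larger coefficient on C4 for C8 to attack. For the isopropoxy group it expected the opposite: oxygen donation would make C4 the electron-rich end and would set C8 like against like. The forecaster expected the trifluoromethyl member to have the lower barrier, and it guessed a size for the gap.

What follows is electronic energy at ωB97M-V/def2-TZVP on geometries from B3LYP-D3(BJ)/def2-SVP in the gas phase, with each barrier counted from the separated molecules, wherever nothing else is named. The blind forecast that the trifluoromethyl member would have the lower barrier holds: the barrier in electronic energy above the separated molecules at ωB97M-V/def2-TZVP//B3LYP-D3(BJ)/def2-SVP in the gas phase for the isopropoxy member, 12.1 kcal/mol, is higher than that for the trifluoromethyl member, 7.8 kcal/mol. On the size of the gap, the blind forecast of 6.0 kcal/mol for the gap by which the trifluoromethyl member would lie below the other, both barriers taken in electronic energy above the separated molecules at ωB97M-V/def2-TZVP//B3LYP-D3(BJ)/def2-SVP in the gas phase, came out 1.7 kcal/mol too large, which counts as a hit. In the calculation, the barrier in electronic energy above the separated molecules at ωB97M-V/def2-TZVP//B3LYP-D3(BJ)/def2-SVP in the gas phase of the isopropoxy member lies 4.3 kcal/mol above that of the trifluoromethyl member.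

Now the saddle points. The group stands on C1, and the bond to look at next is C3-C1. Side by side, C3-C1 at the transition state of the isopropoxy member, 2.55 Å, is longer than that bond at the transition state of the trifluoromethyl member, 2.42 Å. The other new bond joins the methylene end of the dipole to the carbon with the two methyl groups. For that one, C8-C4 at the transition state of the trifluoromethyl member, 2.46 Å, is longer than that bond at the transition state of the isopropoxy member, 2.28 Å. Inside the trifluoromethyl member, C8-C4 at the transition state of the trifluoromethyl member, 2.46 Å, is longer than C3-C1, 2.42 Å. Inside the isopropoxy member, C3-C1 at the transition state of the isopropoxy member, 2.55 Å, is longer than C8-C4, 2.28 Å.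

A note on terms: by bond order is meant the Wiberg bond order in the IAO basis, at B3LYP-D3(BJ)/def2-SVP. C8-C4 and C3-C1 are about equally far along at the transition state of the trifluoromethyl member. Across the pair, the mean share of their change in bond order that the two forming bonds have made at the transition state of the trifluoromethyl member, 24%, and that at the transition state of the isopropoxy member, 28%, are about the same. The transition state is early in both members. On how evenly the two bonds change, the synchronicity at the transition state of the trifluoromethyl member, 0.95, is larger than that at the transition state of the isopropoxy member, 0.87.

At the end of the path, the reaction energy in electronic energy between the separate, relaxed molecules of the two sides at ωB97M-V/def2-TZVP//B3LYP-D3(BJ)/def2-SVP in the gas phase for the isopropoxy member, -71.4 kcal/mol, is higher than that for the trifluoromethyl member, -74.9 kcal/mol. One more pair of barriers to keep in these notes: the barrier in electronic energy above the separated molecules at B3LYP-D3(BJ)/def2-SVP in the gas phase for the trifluoromethyl member, 4.3 kcal/mol, is lower than that for the isopropoxy member, 9.0 kcal/mol.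

Does the C3-C1 distance go along with the barrier here?

In this pair the lower barrier in electronic energy above the separated molecules at ωB97M-V/def2-TZVP//B3LYP-D3(BJ)/def2-SVP in the gas phase goes with the shorter C3-C1 distance at the transition state.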